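The question is which bonds change in the step `C[N:7](N)[CH2:3][CH:6](N)[OH:4]>>C[N:7](N)[CH:6](N)[CH2:3][OH:4]`, and what each reacting atom bears in the product.

Sorted by what happens to the bonds, this step stands with steps that start from one molecule, from two public data sets, recomputed at one level, in which likewise a carbon-nitrogen bond forms, a carbon-oxygen bond forms, a carbon-nitrogen bond breaks and a carbon-oxygen bond breaks. For the class it counts which bonds change and which of them share an atom, nothing else in the molecule; no member has more than 9 non-hydrogen atoms.

In the reactant `C[N:7](N)[CH2:3][CH:6](N)[OH:4]`, an open chain, N7 carries a methyl group and an amino group, and its third bond goes to C3. C3 is a methylene carbon with two hydrogens, and its other neighbour is C6. C6 carries one hydrogen, an amino group and the hydroxyl oxygen O4, which has one hydrogen of its own. The two neighbouring carbons therefore differ as drawn: C6 has two heteroatoms on it, C3 has one.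

Four bonds change. C3-N7 breaks and C6-O4 breaks, while C6-N7 forms and C3-O4 forms. Each carbon gives up one heteroatom and takes up the other, and at the saddle point C3, O4, C6 and N7 form a ring of four atoms.

What is new in the product `C[N:7](N)[CH:6](N)[CH2:3][OH:4]` is a hydroxyl oxygen O4 on the methylene carbon C3, and N7 on C6, which now bears N7 and its own amino group.

The two barriers are taken from the minimum at the reactant end of the path; one level serves throughout, B3LYP-D3(BJ)/def2-SVP in the gas phase, for geometries and harmonic frequencies too; in this class one molecule passes through the saddle point. The energy that vibrations keep at absolute zero, the zero-point energy, differs between starting point and saddle point: that difference is added to the electronic barrier. In electronic energy the barrier is 82.1 kcal/mol, with zero-point energy 77.9 kcal/mol: this step's correction comes to -4.2 kcal/mol. 104 of this class's steps give a median correction of -4.0 kcal/mol; their middle four fifths span -4.6 kcal/mol to -2.8 kcal/mol; the step told here lies inside that range. With 4.0 kcal/mol taken off, the electronic barrier met the barrier with zero-point energy within 1.2 kcal/mol in at least four of five counted steps; the same serves for a further step of the class. On this step the rule predicts 78.1 kcal/mol, the calculation finds 77.9 kcal/mol, 0.2 kcal/mol away, inside the margin.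

How often such an estimate holds was counted on some computed cases of the class; for further cases it may hold less often.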